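Question: in the step `C[S@:1](=[O:4])[C@:6]1(c2cccnc2)CCC[CH2:2]1>>C[S:1][OH:4].c1cncc([C:6]2=[CH:2]CCC2)c1`, which bonds are made and which are lost, and how far is its reaction energy corrected, by the count of molecules and then by its class?

Answer: the reactant `C[S@](=O)C1(c2cccnc2)CCCC1` is a methyl sulfoxide whose sulfur, S1, carries the oxygen O4 and is bonded to the ring carbon C6, which also bears a pyridine ring. Next to C6 stands the methylene carbon C2, which carries the hydrogen H2.

As drawn, from left to right, this step is a sulfoxide syn elimination.

The saturated ring of the reactant has five carbon atoms. S1 is drawn as a stereocentre on the left, and the right side is drawn with none. Formal charges appear on neither side.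

Two molecules stand on the right. The first, `C[S:1][OH:4]`, is methanesulfenic acid, with the methyl group on sulfur and a hydroxyl group on that same sulfur. The second, `C1=C(c2cccnc2)CCC1`, is a cyclopentene with the pyridine ring on one alkene carbon.

The one new bond on the product side is H2-O4, which places the hydrogen from C2 on the oxygen of the sulfur fragment. Two bonds are gone: H2-C2 is lost, and C6-S1 breaks, which parts the sulfur fragment from the ring. The sulfur-oxygen bond is drawn double on the left and single on the right. C2-C6 rises to a double bond, and C2 carries one hydrogen in that alkene.

The class is one in which one molecule becomes two; the level is B3LYP-D3(BJ)/def2-SVP in the gas phase, for geometries and harmonic frequencies too; the two reaction energies told here are taken between the separate, relaxed molecules of the two sides, as the product side's energy less the reactant side's. A correction of -2.5 kcal/mol leads from this step's reaction energy of 9.5 kcal/mol in electronic energy to 7.0 kcal/mol with zero-point energy. Zero-point energy is what vibrations hold even at absolute zero; one molecule ends as two, so some vibrations have turned into free motion, and the product side holds less zero-point energy. Taking every class together, over 8,144 computed steps in which one molecule becomes two, none larger than 24 non-hydrogen atoms, the corrections centre on a median of -3.8 kcal/mol, with four in five between -5.0 kcal/mol and -2.4 kcal/mol; for a step whose class is not counted, that gives: electronic reaction energy less 3.8 kcal/mol, margin 1.4 kcal/mol. In this one class 93 steps are counted: median correction -2.9 kcal/mol, four fifths of them between -3.2 kcal/mol and -2.5 kcal/mol; the step told here stands at the upper end of that range. On a further step of the class the estimate of the reaction energy with zero-point energy is its electronic reaction energy less 2.9 kcal/mol, give or take 0.4 kcal/mol, that range's farthest reach from its median; the margins told here describe the correction's spread, not the reaction energy's accuracy. For this step the count of molecules alone leads to 5.7 kcal/mol, the calculation to 7.0 kcal/mol: a gap of 1.3 kcal/mol, inside the count's margin of 1.4 kcal/mol. By the class's rule the estimate is 9.5 kcal/mol less 2.9 kcal/mol, or 6.6 kcal/mol: a gap of 0.4 kcal/mol to the computed 7.0 kcal/mol, inside that rule's margin of 0.4 kcal/mol; of the two the class's rule lands nearer.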